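The structures as drawn fix the terms of this case: `C/[N:6]=[N+:7](\C)[N-:2]c1ccc(F)cc1.Cl[C:1]#[CH:8]>>C[N:6]1[N:7](C)[N:2](c2ccc(F)cc2)[CH:8]=[C:1]1Cl`. In the three-nitrogen partner, N6 carries a methyl group and a double bond to N7; N7 carries a methyl group of its own and the formal positive charge; N2, with the formal negative charge, carries the fluorophenyl ring. On the other partner, chlorine stands on C1 and hydrogen on C8. The new bonds join N6 to C1 and N2 to C8, and a five-membered ring closes that also contains N7. N6-N7 drops to a single bond, and C1-C8, drawn as a triple bond in the partner, is drawn as a double bond in the product.

As drawn, from left to right, this step is a 1,3-dipolar cycloaddition of an azimine to an alkyne.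

How high is the barrier of this step? From which starting point is it counted, and what becomes of the figure when the level of theory or the surrounding medium changes?

Energies are given in electronic energy at ωB97M-V/def2-TZVP//B3LYP-D3(BJ)/def2-SVP in the gas phase, unless something else is named, and a barrier is counted from the separated molecules. The calculation gives a 15.7 kcal/mol barrier in electronic energy above the separated molecules at ωB97M-V/def2-TZVP//B3LYP-D3(BJ)/def2-SVP in the gas phase. Both partners meet in a complex at the reactant end of the path, and that minimum offers a starting point of its own. The same saddle point carries a 20.2 kcal/mol barrier in electronic energy above the complex of the two partners at ωB97M-V/def2-TZVP//B3LYP-D3(BJ)/def2-SVP in the gas phase. How far apart do the two zeros lie at the level of the geometries? Counted from the complex of the two partners the barrier in electronic energy at B3LYP-D3(BJ)/def2-SVP in the gas phase is 6.3 kcal/mol higher than counted from the separated molecules. One caution: in a basis of this size each partner borrows the other's basis functions once the two are close, which lowers the complex and the transition state by a few kcal/mol against the separated molecules (basis-set superposition).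

The next variable is the method applied to fixed structures. Keeping the structures of the saddle point and of the minima on both sides as B3LYP-D3(BJ)/def2-SVP gave them, the barrier in electronic energy above the separated molecules in the gas phase is 11.8 kcal/mol at B3LYP-D3(BJ)/def2-SVP, 19.6 kcal/mol at B3LYP/6-31G(d), 19.0 kcal/mol at ωB97X-D/def2-TZVP and 15.7 kcal/mol at ωB97M-V/def2-TZVP. Two of these entries can also be read as shifts. In electronic energy in the gas phase, the change from B3LYP-D3(BJ)/def2-SVP to B3LYP/6-31G(d)//B3LYP-D3(BJ)/def2-SVP raises the barrier, counted from the separated molecules, by 7.8 kcal/mol. Likewise, in electronic energy in the gas phase, the change from B3LYP-D3(BJ)/def2-SVP to ωB97X-D/def2-TZVP//B3LYP-D3(BJ)/def2-SVP raises the barrier, counted from the separated molecules, by 7.2 kcal/mol.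

Last comes the medium, with two continuum models for each of two solvents. Going from the gas phase to a conductor-like polarizable continuum model of acetonitrile at B3LYP-D3(BJ)/def2-SVP, in electronic energy, raises the barrier, counted from the separated molecules, by 2.3 kcal/mol, and going from the gas phase to the SMD (solvation model based on density) continuum model of acetonitrile at B3LYP-D3(BJ)/def2-SVP, in electronic energy, moves the barrier, counted from the separated molecules, by 1.0 kcal/mol, which counts as about the same. Going from the gas phase to a conductor-like polarizable continuum model of toluene at B3LYP-D3(BJ)/def2-SVP, in electronic energy, raises the barrier, counted from the separated molecules, by 1.3 kcal/mol, and going from the gas phase to the SMD (solvation model based on density) continuum model of toluene at B3LYP-D3(BJ)/def2-SVP, in electronic energy, moves the barrier, counted from the separated molecules, by 0.1 kcal/mol, which counts as about the same.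

Where does the step lead? The path ends at the ring `CN1C(Cl)=CN(c2ccc(F)cc2)N1C`. This step delivers a reaction energy in electronic energy between the minima at the two ends of the path at ωB97M-V/def2-TZVP//B3LYP-D3(BJ)/def2-SVP in the gas phase that comes to -50.3 kcal/mol. The same path shows a reaction energy in electronic energy between the minima at the two ends of the path at B3LYP-D3(BJ)/def2-SVP in the gas phase that comes to -47.3 kcal/mol.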